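In `CC(=O)Oc1cccc([C:2]#[N+:6][S-:4])c1.Br[C:8]#[CH:1]>>CC(=O)Oc1cccc(-[c:2]2[n:6][s:4][c:8](Br)[cH:1]2)c1`, the reacting carbon C2 carries a benzene ring, and that ring bears an acetoxy group meta to C2; on the other molecule, the reacting carbon C8 carries a bromine and the reacting carbon C1 carries a hydrogen. The step drawn here, read from left to right, is a 1,3-dipolar cycloaddition of a nitrile sulfide to an alkyne. In `CC(=O)Oc1cccc([C:2]#[N+:6][S-:4])c1` a chain of three atoms runs from C2 through N6 to S4. C2 is joined to N6 by a triple bond, N6 bears a formal positive charge, and S4, at the end of the chain, bears a formal negative charge. The partner, `Br[C:8]#[CH:1]`, is bromoacetylene, with a triple bond between C1 and C8. Two bonds form. C2-C1 joins the carbon bearing the benzene ring to the carbon bearing the hydrogen, and S4-C8 joins the sulfur to the carbon bearing the bromine. The product `CC(=O)Oc1cccc(-[c:2]2[n:6][s:4][c:8](Br)[cH:1]2)c1` has a five-membered ring, an isothiazole. Its nitrogen N6 stands between C2 and S4, and the two formal charges of the chain are gone. C2-N6 and C1-C8, each drawn as a triple bond on the left, are ring bonds on the right. The bromine stays on C8, next to the sulfur, and the benzene ring stays on C2, next to the nitrogen. A solvent model enters by single points alone, on the geometries optimised in the gas phase; each barrier stands above the separated molecules; the barriers told here are electronic energies, all at B3LYP-D3(BJ)/def2-SVP. For this step a barrier of 7.0 kcal/mol in the gas phase stands beside one of 8.3 kcal/mol in a conductor-like polarizable continuum model of toluene; that makes a shift of +1.3 kcal/mol. With 413 steps of this class counted, the median of the shifts is +1.3 kcal/mol, and +1.0 kcal/mol to +2.0 kcal/mol is the span of eight in ten; this step is one of the counted; it lies within that span. Should a further step of the class come up, the barrier in the conductor-like model of toluene is estimated as the one in the gas phase plus 1.3 kcal/mol; the margin on that is 0.7 kcal/mol, the farthest that the span runs from its median; what the margin covers is the shift's spread among the counted steps, not a model's error; the margin of this class is larger than half of its median shift (0.7 kcal/mol against 1.3 kcal/mol): in eight of ten counted steps the barrier shifts the same way, by +1.0 kcal/mol at one end and +2.0 kcal/mol at the other. For the step at hand, 7.0 kcal/mol plus 1.3 kcal/mol gives 8.3 kcal/mol, the very value computed in the conductor-like model of toluene, to the tenth; the barrier in the gas phase, left as it is, lies 1.3 kcal/mol from the value computed in the conductor-like model of toluene.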